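A: How high is the barrier on this gold step?

B: Turn to the drawing first. Here is the step: `[Au+:1]<-1(<-[C:3](C)#[C:2]1c1c(ccc(c1)/C=C/C1C(C)(OC(C=1C#N)=C(C#N)C#N)C)[NH2:5])<-[P:4](C)(C)C>>[Au:1]([C:2]1=[C:3]([NH2+:5]c2ccc(cc21)/C=C/C1=C(C#N)C(=C(C#N)C#N)OC1(C)C)C)<-[P:4](C)(C)C`. What happens here is the closure of a five-membered ring by a neighbouring heteroatom on a gold-bound alkyne.

A: What sits on the metal?

B: The ligands on Au1 at the start include trimethylphosphine. Au1 also holds the alkyne side-on through C2 and C3. C3 carries a methyl group, and C2 is bonded to a benzene ring that bears the amino nitrogen N5 on the neighbouring ring carbon. Both geometries and energies come from OrbMol v2, a neural network potential. A vinyl bridge on that benzene ring leads to a five-membered ring with one oxygen and several cyano groups. The system is a cation with one charge, computed without a counterion. In the drawing C3-N5 forms, and Au1-C3 breaks.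

A: The forecaster was given the structures, the type of step, the method and a remark on the start, and no number. It reasoned that the compact, strongly donating phosphine left the cationic metal fairly electrophilic and hardly shielded. It pictured the metal sliding fully onto C2 while N5 attacked C3, ending as a vinyl group held at C2. It took N5 as the weak point, its lone pair being delocalised through the ring and the vinyl bridge into the cyano-rich acceptor, and it judged the five-membered closure geometrically tight. The methyl on C3 seemed to get in the way a little yet to help carry positive charge, and together these pointed to a middling barrier, above that of an electron-rich aniline. For the end it weighed the new carbon-nitrogen and gold-carbon bonds and the gain from alkyne to alkene against an ammonium nitrogen with little support and the lost push-pull conjugation, and it settled on a slightly uphill balance. It placed the transition state near balance and somewhat late.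

B: OrbMol v2 approximates ωB97M-V/def2-TZVPD, and a small network trained at that level on like steps corrected the electronic energies. Take the energies first. The measure is gas-phase electronic energy, from the starting minimum, unless noted. The step passes over a 14.7 kcal/mol barrier in electronic energy. One initial conformer underlies the barrier. The same climb comes to a barrier of 15.0 kcal/mol in free energy (298 K, one atmosphere, low modes after Grimme). Thermal terms come from the uncorrected potential. The electronic energies hold no zero-point energy. The end lies 4.0 kcal/mol below the start in electronic energy. In free energy at 298 K, end minus start is 0.4 kcal/mol.

A: And the forecaster's call on those energies?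

B: On the barrier in electronic energy the forecaster named 18.0 kcal/mol, which is 3.3 kcal/mol too high. On end minus start in electronic energy the forecaster said 2.0 kcal/mol, which is 6.0 kcal/mol too high.

A: What do the atoms around the metal do along the way?

B: C3-N5 is 2.31 Å at the transition state and 1.53 Å in the product form. Au1-C3 moves from 2.30 Å in the reactant form to 2.85 Å at the saddle and to 3.14 Å in the product form. At the transition state Au1-C2 is 2.12 Å; it is 2.31 Å in the reactant form and 2.07 Å in the product form. At the saddle point C2-C3 stands at 1.26 Å; it is 1.23 Å in the reactant form and 1.33 Å in the product form. The angle Au1-C2-C3 is 74° in the reactant form, 112° in the transition state and 133° in the product form. The angle P4-Au1-C2 is 173° both at the transition state and in the product form.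

A: And the forecaster's call on those two changing bonds?

B: The guess for C3-N5 at the saddle, 1.95 Å, turned out 0.36 Å too short. On Au1-C3 in the transition state the forecaster offered 2.80 Å, which is 0.05 Å too short.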